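Begin with what the drawing tells you, before any energy enters: `C[N:2]=[N+:9]=[N-:7].CC(=O)OC[C:5]#[C:3]C>>CC(=O)OC[c:5]1[n:2](C)[n:9][n:7][c:3]1C`. What sits on the reacting atoms? On the azide `C[N:2]=[N+:9]=[N-:7]`, N2 carries a methyl group, N9 stands in the middle of the chain of three nitrogens with the formal positive charge, and N7 at the end of that chain carries the formal negative charge and no group at all. On the alkyne `C[C:3]#[C:5]COC(C)=O`, C3 carries a methyl group and C5 carries a methylene group, and that methylene leads through an oxygen into the ester group. Neither alkyne carbon bears a hydrogen.

Which bonds must form? Read the labels across the arrow: N2-C5 forms and N7-C3 forms. The nitrogen with the methyl group ends up beside the carbon with the ester arm, and N7 ends up beside the carbon with the methyl group. The product `CC(=O)OC[c:5]1[c:3](C)[n:7][n:9][n:2]1C` is a five-membered ring of N2, N9, N7, C3 and C5.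

As drawn, from left to right, this step is a 1,3-dipolar cycloaddition of an azide to an alkyne.

The saddle point of this step and the minima on both sides were optimised at B3LYP-D3(BJ)/def2-SVP. Two further levels, M06-2X/6-311+G(d,p) and PBE0-D3(BJ)/def2-SVP, are single points on those geometries. That leaves you with open questions. How high is the barrier at each level? How far does the number differ when you change the level? And what do the two ends of the path give for the reaction energy?

Energies are given in electronic energy at B3LYP-D3(BJ)/def2-SVP in the gas phase and a barrier is counted from the complex of the two partners, unless something else is named.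

Start with the shifts. Going from B3LYP-D3(BJ)/def2-SVP to M06-2X/6-311+G(d,p)//B3LYP-D3(BJ)/def2-SVP, in electronic energy in the gas phase, raises the barrier, counted from the complex of the two partners, by 3.7 kcal/mol. Now take the other single-point level. Going from B3LYP-D3(BJ)/def2-SVP to PBE0-D3(BJ)/def2-SVP//B3LYP-D3(BJ)/def2-SVP, in electronic energy in the gas phase, moves the barrier, counted from the complex of the two partners, by 0.6 kcal/mol: the two values count as about the same.

And the barriers themselves? Your reference is a 22.7 kcal/mol barrier above the complex of the two partners, in electronic energy at B3LYP-D3(BJ)/def2-SVP in the gas phase. Next, the calculation gives a 26.4 kcal/mol barrier above the complex of the two partners, in electronic energy at M06-2X/6-311+G(d,p)//B3LYP-D3(BJ)/def2-SVP in the gas phase. The last value is a 22.1 kcal/mol barrier above the complex of the two partners, in electronic energy at PBE0-D3(BJ)/def2-SVP//B3LYP-D3(BJ)/def2-SVP in the gas phase.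

Now the reaction energies, in the same order. For the two ends of the path, you start from a reaction energy that comes to -68.7 kcal/mol between the minima at the two ends of the path, in electronic energy at B3LYP-D3(BJ)/def2-SVP in the gas phase. Beside it stands a reaction energy that comes to -69.8 kcal/mol between the minima at the two ends of the path, in electronic energy at M06-2X/6-311+G(d,p)//B3LYP-D3(BJ)/def2-SVP in the gas phase. The third value is a reaction energy that comes to -78.3 kcal/mol between the minima at the two ends of the path, in electronic energy at PBE0-D3(BJ)/def2-SVP//B3LYP-D3(BJ)/def2-SVP in the gas phase.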